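Two bonds have to be made in `C[C:3]#[N+:5][S-:4].CO[C:7]1=[CH:9]CCC1=O>>CO[C@@:7]12C(=O)CC[C@@H:9]1[C:3](C)=[N:5][S:4]2`: C3-C9 and S4-C7. The step drawn here, read from left to right, is a 1,3-dipolar cycloaddition of a nitrile sulfide to an alkene.

Now take the partners one at a time, and keep your eye on the labels. What is `C[C:3]#[N+:5][S-:4]`? It is a chain of three reacting atoms, C3, N5 and S4, with N5 in the middle. C3 carries a methyl group and is triply bonded to N5. N5 carries the formal plus charge and S4 the formal minus charge, and S4 has no other substituent.

And what is `CO[C:7]1=[CH:9]CCC1=O`? It is a five-membered ring ketone, with its ring double bond between C7 and C9. Look at what stands on those two atoms. C7 bears a methoxy group through its oxygen, and its other ring neighbour is the ketone carbon. C9 bears one hydrogen, and its other ring neighbour is a methylene group. A second methylene group then leads round the ring to the ketone carbon. So the two ends of the alkene differ: C7 has no hydrogen, and C9 has one.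

Which end meets which? Read it off the labels. C3, the end with the methyl group, meets C9, the end with the hydrogen. S4 meets C7, the end with the methoxy group.

What happens to the bonds already there? C3-N5 drops to a double bond, and C9-C7 drops to a single bond. No bond breaks outright, and the formal charges of the chain are gone in the product.

What do you get? The product `CO[C@:7]12[S:4][N:5]=[C:3](C)[C@H:9]1CCC2=O` holds two five-membered rings that share one bond: the old carbon ring and a new ring of three carbons, one nitrogen and one sulfur. Walk round the new ring and you pass C7, C9, C3, N5 and S4, then return to C7. C7 now has four neighbours: the methoxy oxygen, S4, the ketone carbon and C9. C9 has its hydrogen, a methylene group, C7 and C3. C3 still carries its methyl group, and the ketone stands unchanged as drawn.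

Energies are electronic, at B3LYP-D3(BJ)/def2-SVP in the gas phase, counted from the complex of the two partners; how far a bond has come means the share made of its change in Wiberg bond order between the path's two ends. 9.6 kcal/mol is the barrier, -27.7 kcal/mol the reaction energy. The saddle point in numbers: C3-C9 2.19 Å (bond order 0.30) and S4-C7 3.03 Å (bond order 0.12). 22%: so far, on the mean, the two forming bonds have come at the saddle point; over 410 steps of the class, computed alike, the median is 27%, and the middle eight tenths run from 22% to 32%: this step lies at the lower edge of that span, within a point of its end. Of these steps the half with a reaction energy of -33.6 kcal/mol or under has its saddle points at a median of 26%, the other half at 29%: in this class the bonds have come less far at the saddle points of the more downhill steps; this step is of the less downhill half. Its class beside two others computed alike, in the order of their median reaction energies; each gives that median and the median of how far the bonds have come at the saddle points: this step's own class, 410 steps: -33.6 kcal/mol, 27%; 45 steps of the kind a 1,3-dipolar cycloaddition of an azimine to an alkene: -26.9 kcal/mol, 39%; 58 steps of the kind a 1,5-electrocyclisation of a vinyldiazo compound to a 3H-pyrazole: -2.4 kcal/mol, 41%. Within 5 points of the median of this step's class: there lie eight of ten or more of its steps, and so much a next step of the class has to allow for; less far the more downhill that next step is. With the geometries unchanged, a better level, ωB97M-V/def2-TZVP, gives this step a barrier of 14.3 kcal/mol and a reaction energy of -37.1 kcal/mol. At ωB97M-V/def2-TZVP the median reaction energy for this step's class would be about -44 kcal/mol in place of -33.6 kcal/mol. At ωB97M-V/def2-TZVP the median reaction energy for the 1,5-electrocyclisation of a vinyldiazo compound to a 3H-pyrazole would be about -9 kcal/mol in place of -2.4 kcal/mol.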